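Let us put on the board what the forecaster could see, and what not. It had the two drawn structures, the list of bonds that change, the method and the medium. It had no energy, no length and no bond order from the calculation.

The reactant is `C[CH2:3][N:5]1C(N)(N)[NH+]=[C-:1]1`. It holds a ring of four atoms. C1 sits in that ring with a formal negative charge, between N5 and a ring nitrogen that carries a hydrogen and a formal positive charge. N5 bears the ethyl group through the methylene carbon C3. The remaining ring carbon carries two amino groups. The product is `C[CH2:3][C:1]1=[N:5]C(N)(N)N1`. There the ethyl group hangs on C1, and the ring has kept its four atoms. So the bookkeeping is short: C3-N5 breaks, C3-C1 forms, and as drawn C1-N5 rises to a double bond while the double bond from C1 to the other ring nitrogen drops to a single bond. C3 moves from one ring atom to its neighbour, and the reacting atoms C3, N5 and C1 make a ring of three.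

Now the forecast. The forecaster pictured C3 bridging N5 and C1 while the ring bond between these two stays intact. It reasoned that an alkyl carbon migrates poorly, since it cannot spread the bridging electron pair, and that this should cost energy. The forecaster argued that a large driving force would pull the other way, because a divalent carbon becomes a normally bonded one. It thought that the two ring nitrogens would steady the reactant and so add to the climb. For the geometry, the forecaster expected the bond to N5 to be stretched and the new bond to C1 to be the longer of the two. The forecaster guessed a central transition state.

We turn to the computed saddle point, and we begin with the geometry. The old bond starts with C3-N5 measuring 1.44 Å at the reactant end of the path. In the optimised saddle point we find C3-N5 measuring 1.93 Å at the transition state. On this distance, the forecast of 1.96 Å for C3-N5 was 0.03 Å too long, which counts as a hit. The new bond comes next, and the same structure has C3-C1 measuring 1.92 Å. The forecast of 2.08 Å for C3-C1 was 0.16 Å too long.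

How far have the bonds come at that point? A word on conventions: bond orders are Wiberg bond orders in the IAO basis and charges are IAO charges, at B3LYP-D3(BJ)/def2-SVP. The bridge shows a bond order of 0.47 for C3-C1 at the transition state and a bond order of 0.47 for C3-N5. The ring bond underneath has a bond order of 1.43 for C1-N5. In terms of progress, on average the two forming and breaking bonds stand at 50% of their change in bond order. As for where the saddle point lies, the blind forecast that the transition state would be central holds: the saddle point is central.

The vibration at the saddle point has a single imaginary frequency of 636i cm-1, and the path runs in one stage.

That leaves the height, and here we need the convention for energies: unless something else is named, an energy here is an electronic energy at ωB97M-V/def2-TZVP on geometries from B3LYP-D3(BJ)/def2-SVP in the gas phase, and a barrier is counted from the minimum at the reactant end of the path. For the whole step we get a reaction energy in electronic energy between the minima at the two ends of the path at ωB97M-V/def2-TZVP//B3LYP-D3(BJ)/def2-SVP in the gas phase that comes to -29.7 kcal/mol. The migration of C3 faces a 60.9 kcal/mol barrier in electronic energy above the minimum at the reactant end of the path at ωB97M-V/def2-TZVP//B3LYP-D3(BJ)/def2-SVP in the gas phase. Set against that number, the blind forecast of 34.0 kcal/mol for the barrier in electronic energy above the minimum at the reactant end of the path at ωB97M-V/def2-TZVP//B3LYP-D3(BJ)/def2-SVP in the gas phase was 26.9 kcal/mol too low.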